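`C[Si](C)(C)[C:2](=[CH2:8])[CH-:4][N+:7]#[C:9]C>>C[Si](C)(C)[C:2]1=[CH:4][N:7]=[C:9](C)[CH2:8]1`

`C[C:9]#[N+:7][CH-:4][C:2](Cl)=[CH2:8]>>C[C:9]1=[N:7][CH:4]=[C:2](Cl)[CH2:8]1`

The two reactions shown share their class: either one, taken from left to right as drawn, is a 1,5-electrocyclisation of a C-vinyl nitrile ylide.

The trimethylsilyl member and the chloro member start from the same open chain of five atoms, C8, C2, C4, N7 and C9, with a methyl group on C9. On the left-hand side of each, C8 is a methylene end doubly bonded to C2, C4 carries one hydrogen and a formal negative charge, and N7 carries a formal positive charge and a triple bond to C9. On the right-hand side stands a neutral five-membered ring with one nitrogen atom. In both members the one new bond is C9-C8, which closes the ring between the two ends of the chain. No bond is gone entirely. C2-C8 drops to a single bond, C4-C2 rises to a double bond, and C9-N7, triple on the left, is a double bond on the right. The formal charges on C4 and N7 are gone. The one group that is changed sits on C2 on both sides: the trimethylsilyl group in the trimethylsilyl member, a chlorine atom in the chloro member. C2 is itself an atom whose bonds change, and it is bonded to C8, one end of the new bond.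

Lower means more negative or less positive, and a lower member is named only where the two differ by more than 1.0 kcal/mol; at neither level is a structure relaxed again: reactants and products stand as optimised at B3LYP-D3(BJ)/def2-SVP; right-hand side less left-hand side, taken between the reactant and the product, each at its lowest located minimum: that is either member's reaction energy; neither the kind of energy nor the medium changes: each number is an electronic reaction energy in the gas phase. At B3LYP/def2-SVP the reaction energy of the trimethylsilyl member is -43.3 kcal/mol and that of the chloro member -38.8 kcal/mol: the trimethylsilyl member is lower in reaction energy by 4.5 kcal/mol. The trimethylsilyl member's reaction energy at B3LYP-D3(BJ)/def2-SVP amounts to -42.3 kcal/mol, the chloro member's to -39.7 kcal/mol, so that the trimethylsilyl member lies 2.6 kcal/mol lower. The difference, the chloro member's reaction energy less the trimethylsilyl member's, is itself a reaction energy: that of a formal exchange, the chloro member's reaction run forwards and the trimethylsilyl member's run backwards. The trimethylsilyl member's reaction energy shifts by +1.0 kcal/mol between B3LYP/def2-SVP and B3LYP-D3(BJ)/def2-SVP; the chloro member's shifts by -0.9 kcal/mol: the difference goes from +4.5 kcal/mol to +2.6 kcal/mol, a change of 1.9 kcal/mol. For 121 counted pairs from 108 reactions of the class, one reaction energy shifts by 0.9 kcal/mol and a pair's difference by 0.5 kcal/mol (median sizes); in eight pairs out of ten the difference changes by 0.9 kcal/mol at most; a lower member can be named at B3LYP/def2-SVP in 87 pairs: at B3LYP-D3(BJ)/def2-SVP the same member is lower in 78, the other in none, and the call is too close in 9; this pair is one of the pairs counted for the class. In the case of one more pair from this class, the difference at B3LYP/def2-SVP is kept as the estimate at B3LYP-D3(BJ)/def2-SVP, with 0.9 kcal/mol either way covering eight cases out of ten; of the 87 ranked pairs the ranking survives in 78; one reaction energy alone shifts by 0.9 kcal/mol in the median, more than the 0.5 kcal/mol of a difference but short of double; what is measured is the change of level, not the error of either level. For this pair the rule is off by 1.9 kcal/mol, a miss outside the 0.9 kcal/mol that covers eight pairs in ten; at B3LYP/def2-SVP as at B3LYP-D3(BJ)/def2-SVP, the lower reaction energy belongs to the trimethylsilyl member.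

How often such an estimate holds was counted on some computed cases of the class; for further cases it may hold less often.

B3LYP-D3(BJ)/def2-SVP puts the reaction energies too high: on the same geometries ωB97M-V/def2-TZVP gives -52.1 kcal/mol for the trimethylsilyl member and -49.3 kcal/mol for the chloro member.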